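`C[N:4]([SiH3:1])[CH:3]=[O:5]>>C/[N:4]=[CH:3]/[O:5][SiH3:1]`

`C[N:4]([SiH3:1])[C:3](c1cccc(Cl)c1)=[O:5]>>C/[N:4]=[C:3](\c1cccc(Cl)c1)[O:5][SiH3:1]`

Each of the two reactions drawn here, read from left to right, is a 1,3-shift of a silyl group from nitrogen to oxygen.

In both the hydrogen member and the 3-chlorophenyl member, the working part of the molecule is the same: an amide nitrogen, N4, carrying a methyl group and a silyl group, joined to a carbonyl carbon, C3, whose oxygen is O5. The silicon atom, Si1, holds three hydrogens, and they stay on it throughout. Si1-O5 forms and Si1-N4 breaks. In the same step, N4-C3 rises to a double bond and C3-O5 drops to a single bond.

The one change between the two starting materials is the group on C3. In the hydrogen member, C3 bears a hydrogen atom and the reactant is a formamide. In the 3-chlorophenyl member, C3 bears a 3-chlorophenyl group and the reactant is a benzamide. C3 is bonded directly to N4 and to O5, the two atoms that swap the silicon, and the group stands next to both of them. The chlorine stands further off, out on the ring. The hydrogen member ends as a silyl formimidate and the 3-chlorophenyl member as a silyl benzimidate, each with the methyl group still on N4.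

The level and the medium stay the same throughout: B3LYP-D3(BJ)/def2-SVP, in the gas phase; both kinds of energy rest on the geometries computed at B3LYP-D3(BJ)/def2-SVP, and the harmonic frequencies are computed there too; for either member a barrier is the height above the reactant at its lowest located minimum; gaps of 1.0 kcal/mol or less are left uncalled; the free energies are for 298.15 K, each molecule taken as an ideal gas at 1 atm.

In electronic energy one finds a barrier of 16.5 kcal/mol for the hydrogen member and of 11.9 kcal/mol for the 3-chlorophenyl member: the 3-chlorophenyl member has the lower barrier, by 4.6 kcal/mol.

For the hydrogen member the barrier in free energy is 16.6 kcal/mol, for the 3-chlorophenyl member it is 11.9 kcal/mol; the gap is 4.7 kcal/mol, and the lower barrier is the 3-chlorophenyl member's.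

The change from electronic energy to free energy moves the hydrogen member's barrier by +0.1 kcal/mol and the 3-chlorophenyl member's by 0.0 kcal/mol: the gap (the 3-chlorophenyl member's barrier less the hydrogen member's) goes from -4.6 kcal/mol to -4.7 kcal/mol and so moves by 0.1 kcal/mol.

For the 236 pairs counted in this class, which 163 reactions make up, the same change of the kind of energy moves a barrier by 0.6 kcal/mol in the median and a pair's gap by 0.5 kcal/mol, sizes without sign; eight of ten gaps move by 1.2 kcal/mol or less; of the 158 pairs with a called gap in electronic energy the order is the same in free energy for 127, the other way round for 2 and too close to call for 29; the class's count takes in this pair too.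

If a further pair of this class is in question, the gap in electronic energy stands for the gap in free energy, give or take 1.2 kcal/mol in eight cases of ten; a single barrier moves further, though by less than twice as much: 0.6 kcal/mol in the median against 0.5 kcal/mol; the 1.2 kcal/mol comes from the spread of the gaps' moves and says nothing of the error of the harmonic treatment.

This pair's own move of the gap, 0.1 kcal/mol, lies within the 1.2 kcal/mol that covers eight cases of ten; the order of the two holds, with the 3-chlorophenyl member the lower in electronic energy as in free energy.

How often such an estimate holds was counted on some computed cases of the class; for further cases it may hold less often.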